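`[CH:6]#[N+:3][CH2-:8].CCC[C:2]#[C:4]C`

Two new bonds have to be made, C6-C2 and C8-C4, and the drawing has none to break: `[CH:6]#[N+:3][CH2-:8].CCC[C:2]#[C:4]C>>CCC[C:2]1=[C:4](C)[CH2:8][N:3]=[CH:6]1`. As drawn, from left to right, this step is a 1,3-dipolar cycloaddition of a nitrile ylide to an alkyne. The ylide is a chain of three atoms: C6 carries one hydrogen and a triple bond to N3, N3 carries the formal positive charge, and C8 is a methylene end with the formal negative charge. The alkyne has its triple bond between C2 and C4, with a propyl group on C2 and a methyl group on C4. The product is a neutral five-membered ring of C2, C4, C8, N3 and C6: C2 and C4 now share a double bond, N3 and C6 share a double bond in place of their triple bond, and C8 is a ring methylene. Electronic energies in the gas phase, barriers from the separated molecules; both levels on geometries from B3LYP-D3(BJ)/def2-SVP. From B3LYP-D3(BJ)/def2-SVP to B3LYP-D3(BJ)/def2-TZVP this step's barrier goes from 10.1 kcal/mol to 11.5 kcal/mol: by +1.4 kcal/mol. The median move among 415 steps of its class computed alike is +1.6 kcal/mol; eight of ten of those steps lie between +1.3 kcal/mol and +2.2 kcal/mol: this step lies inside that span. The barrier at B3LYP-D3(BJ)/def2-TZVP of a next step computed alike is estimated by its barrier at B3LYP-D3(BJ)/def2-SVP with the class's median added, give or take 0.6 kcal/mol: it held in eight of ten or more of these steps. With no median added, this step's two barriers, 10.1 kcal/mol and 11.5 kcal/mol, are 1.4 kcal/mol apart; the sum with the median is 11.7 kcal/mol, 0.2 kcal/mol the distance left: within the allowance. This step is one of the 415 steps counted.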